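`COC(=O)[N-:2][N+:7](C)=[CH2:5].C1CC1[C:9]#[CH:1]>>COC(=O)[N:2]1[N:7](C)[CH2:5][CH:1]=[C:9]1C1CC1`

`COC(=O)[N-:2][N+:7](C)=[CH2:5].COC[C:9]#[CH:1]>>COC[C:9]1=[CH:1][CH2:5][N:7](C)[N:2]1C(=O)OC`

Taken from left to right as drawn, each of the two reactions is a 1,3-dipolar cycloaddition of an azomethine imine to an alkyne.

The same azomethine imine stands on the left-hand side of the cyclopropyl member and of the methoxymethyl member: C5 is a methylene carbon double-bonded to N7, which carries a methyl group and a formal positive charge, and N7 is bonded to N2, which carries a methoxycarbonyl group and a formal negative charge. Beside it stands a terminal alkyne, with C1 bearing the hydrogen and triple-bonded to C9. On the right-hand side of each member is one molecule with a five-membered ring of N2, N7, C5, C1 and C9, and the formal charges are gone. Two bonds are new in that ring: C5-C1 and N2-C9. C5-N7 drops to a single bond, and C1-C9 is triple on the left and double on the right. The one group that is changed stands on C9, an atom whose bonds change. In the cyclopropyl member C9 bears a cyclopropyl ring; in the methoxymethyl member it bears a methylene carbon with a methoxy group on it. On the left-hand side that group sits on the alkyne carbon C9; on the right-hand side it sits on the ring carbon bonded to N2 and double-bonded to C1.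

Reactants and products keep their gas-phase structures, and the solvent model is applied to these in a single-point calculation; right-hand side less left-hand side, taken between the separate, relaxed molecules of the two sides: that is either member's reaction energy; neither the kind of energy nor the level changes: each number is an electronic reaction energy at B3LYP-D3(BJ)/def2-SVP; reaction energies are ranked with their signs, the more negative being the lower, and not ranked at 1.0 kcal/mol or less apart.

In the gas phase the cyclopropyl member shows a reaction energy of -67.5 kcal/mol, the methoxymethyl member one of -70.1 kcal/mol; the methoxymethyl member's reaction energy is the lower of the two, by 2.6 kcal/mol.

For the reaction energy in a conductor-like polarizable continuum model of acetonitrile the calculation returns -60.8 kcal/mol for the cyclopropyl member and -63.1 kcal/mol for the methoxymethyl member; the methoxymethyl member's reaction energy is the lower of the two, by 2.3 kcal/mol.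

On paper, the methoxymethyl member's reaction forwards and the cyclopropyl member's backwards add up to an exchange, whose energy is the methoxymethyl member's reaction energy less the cyclopropyl member's.

On going from the gas phase to the conductor-like model of acetonitrile the reaction energy of the cyclopropyl member shifts by +6.7 kcal/mol, the one of the methoxymethyl member by +7.0 kcal/mol: the difference goes from -2.6 kcal/mol to -2.3 kcal/mol, a change of 0.3 kcal/mol.

Within the class (263 counted pairs from 257 reactions), by size, reaction energies shift by 5.7 kcal/mol in the median and differences change by 0.6 kcal/mol; eight in ten differences change by no more than 1.3 kcal/mol; of 197 pairs with a lower member in the gas phase, that member is still the lower in the conductor-like model of acetonitrile in 179, the other one in none, and the call is too close in 18; the pairs counted for the class include this pair.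

If a further pair from the class is to be judged, the difference in the conductor-like model of acetonitrile can be put equal to the one in the gas phase, a rule that is off by 1.3 kcal/mol or less eight times out of ten; in 179 of the 197 ranked pairs the lower member stays the same; one reaction energy alone shifts by 5.7 kcal/mol in the median, at least double the 0.6 kcal/mol of a difference; agreement between the two settings is counted; the accuracy of the continuum model is a separate matter.

For this pair the rule is off by 0.3 kcal/mol, a miss within the 1.3 kcal/mol that covers eight pairs in ten; the methoxymethyl member stays the lower member, in the gas phase and in the conductor-like model of acetonitrile.

How often such an estimate holds was counted on some computed cases of the class; for further cases it may hold less often.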